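Nothing is taken on trust here; each claim waits for its number. At the reactant end of the path stands `CC(=O)O/[CH:6]=[CH:3]/[CH2:8][O:7][C:5]#[N:9]`, with every bond as drawn. An acetoxy group sits on C6. C6 is doubly bonded to C3, C3 carries the methylene carbon C8, and C8 is held by O7 of a cyanate group, in which C5 is triply bonded to N9. The product is `CC(=O)O[C@@H:6]([CH:3]=[CH2:8])[N:9]=[C:5]=[O:7]`. Comparing the two drawings tells which bonds have to change. N9-C6 forms. O7-C8 breaks. C5-O7 rises to a double bond, and so does C8-C3. N9-C5 drops to a double bond, and C3-C6 drops to a single bond. The atoms involved are C6, C3, C8, O7, C5 and N9, and at the transition state the reacting atoms form a ring of six.

The drawings say what changes. They are silent on three matters. Where along the path does the transition state lie? How high is it? And do the forming bond and the breaking bond change in step, or one after the other?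

Any statement on how far a bond has come needs a yardstick: by bond order is meant the Wiberg bond order in the IAO basis, by charge the IAO charge. Any statement on height needs a convention as well: energies are given in electronic energy at B3LYP-D3(BJ)/def2-SVP in the gas phase, unless something else is named, and a barrier is counted from the minimum at the reactant end of the path.

What has to be known next is the location of the top, and in the calculation the transition state comes at 31% of the stretch of the path in which the bonds change. For its height, the path itself shows a barrier of 11.2 kcal/mol in electronic energy above the minimum at the reactant end of the path at B3LYP-D3(BJ)/def2-SVP in the gas phase. A single method deserves a check, and on the same geometry the second method returns a barrier of 15.0 kcal/mol in electronic energy above the minimum at the reactant end of the path at ωB97M-V/def2-TZVP//B3LYP-D3(BJ)/def2-SVP in the gas phase.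

Beyond the top, the thing to inspect is the pair of contacts at the two ends of the allyl unit, nitrogen to C6 and oxygen to C8. How do the two distances and the two bond orders stand against each other near the middle of the stretch? The computed path answers that at 51% of the stretch of the path in which the bonds change the electronic energy at B3LYP-D3(BJ)/def2-SVP in the gas phase is 8.6 kcal/mol above the minimum at the reactant end of the path, with N9-C6 at 2.24 Å (bond order 0.30), O7-C8 at 2.34 Å (0.14).

That is one place on the path only. The question of sequence concerns the whole course, and the analysis of the bond orders has its own finding: along the path N9-C6 lags behind O7-C8.

What remains to be checked is the product end. Has the nitrogen settled on C6, what is left between O7 and C8, and where does the energy stand against the starting minimum? There, at 99% of the stretch of the path in which the bonds change the electronic energy at B3LYP-D3(BJ)/def2-SVP in the gas phase is 17.2 kcal/mol below the minimum at the reactant end of the path, with N9-C6 at 1.51 Å (bond order 0.89), O7-C8 at 2.84 Å (0.01).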